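`[c:14]1([n:13]oc([c:9]1[CH2:10]Oc1cc(c(cc1)/C=C/c1cccc(C(O)=O)c1)Cl)-c1ccccc1)-[c:11]1[c:12]([Cl:16])ccc[c:15]1Cl`
`c1(-c2[n:21][n:18](-[c:24]3[c:17](cc(Cl)c[c:23]3Cl)[Cl:20])[c:22]3[n:19]c([nH]c(=O)c32)C)ccccc1`

A pyridazinone ring and a chlorinated benzene ring meet at a single bond in `[c:7]1([c:2]([Cl:3])ccc[c:5]1Cl)-[n:6]1[n:8]c(-c2nnc(s2)Nc2c(F)cccc2)c(=O)c[c:4]1[CH3:1]`, compound P. That bond is N6-C7, and the carbonyl of the pyridazinone sits opposite N6. A thiadiazole ring hangs on the carbon beside N8, and a fluorophenyl amino group hangs on the thiadiazole. A neural network potential named OrbMol v2 supplied structures and energies. I have three drawings to read, and I want to treat them as one problem. The step, each time, is a rotation about the bond that joins two aromatic rings, by way of the flat form. I stay with the first drawing for now. Around N6-C7 of compound P, C4 bears a methyl group, N8 is bare, C5 bears a chlorine and C2 bears a chlorine. Going through the plane brings C4 of compound P past C2 and N8 past C5.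

An isoxazole ring and a chlorinated benzene ring meet at C14-C11 in `[c:14]1([n:13]oc([c:9]1[CH2:10]Oc1cc(c(cc1)/C=C/c1cccc(C(O)=O)c1)Cl)-c1ccccc1)-[c:11]1[c:12]([Cl:16])ccc[c:15]1Cl`, compound Q. A phenyl ring sits on the isoxazole carbon next to its oxygen. An ether arm leaves the ring at C9 and runs through a chlorobenzene ring and a carbon-carbon double bond to a benzoic acid ring. The benzene ring at C11 carries only its chlorines. Next to the axis of compound Q, C9 bears a methylene carbon, N13 is bare, C15 bears a chlorine and C12 bears a chlorine. At the saddle point C9 of compound Q faces C12 and N13 faces C15.

A pyrazole ring fused to a pyrimidinone ring meets a chlorinated benzene ring at N18-C24 in `c1(-c2[n:21][n:18](-[c:24]3[c:17](cc(Cl)c[c:23]3Cl)[Cl:20])[c:22]3[n:19]c([nH]c(=O)c32)C)ccccc1`, compound R. A phenyl ring sits on the pyrazole carbon bonded to N21. A methyl group sits on the pyrimidinone carbon bonded to N19, and the same ring holds a carbonyl beside a nitrogen bearing hydrogen. A further chlorine sits opposite C24. Next to the axis of compound R, C22 belongs to a fused ring, N21 is bare, C23 bears a chlorine and C17 bears a chlorine. At the transition state C22 of compound R faces C17 and N21 faces C23.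

How do the three barriers rank? I want that order before I stop. First I follow each turn through its geometry. The twist about N6-C7 of compound P goes from about 90° in the form it leaves to 17° at the transition state and to about 85° in the form it reaches. At the transition state, where C4 of compound P meets C2, H1···Cl3 is down to 2.56 Å. The twist of one ring against the other of compound Q goes from about 80° in the form it leaves to 7° in the transition state and to about 80° in the form it reaches. On the edge where C9 of compound Q faces C12, the closest contact at the transition state is H10···Cl16 at 2.48 Å. The twist of one ring against the other of compound R reads 5° in the transition state, against about 85° in the form it leaves and about 75° in the form it reaches. At the transition state, where C22 of compound R meets C17, N19···Cl20 is down to 2.79 Å.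

The potential was fitted to ωB97M-V with def2-TZVPD. Now I turn to the energies. Counting starts at the first minimum, with gas-phase electronic energy. I write down a 23.2 kcal/mol barrier for compound Q. Beside it I set a barrier of 29.3 kcal/mol for compound R and a climb of 42.6 kcal/mol to the saddle point for compound P. A single starting conformer stands behind each barrier. End minus start of compound P comes to 0.1 kcal/mol, and the two count as level. End minus start of compound Q is 0.1 kcal/mol, too little to call one the lower. The end minus the start of compound R comes to 0.0 kcal/mol, and the two count as level. I line up the three values. The barriers rise in the order compound Q, compound R, compound P. One point stays in view as I read that order. These are different molecules, so a gap in barrier need not come from the axis alone. Pyridazinone, isoxazole and pyrazole each stand at an axis of their own. Each molecule has one computed transition state here, and others may exist.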